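A: How high is the barrier for this step, and what exactly does that number count?

B: Let us begin with the drawing, `COc1ccc([C:5]2=[CH:8][CH:3]=[CH:1][C@@H:6]2[SiH3:2])cc1>>COc1ccc([C:5]2=[CH:6][C@@H:1]([SiH3:2])[CH:3]=[CH:8]2)cc1`. The ring has five carbons. C6 is its saturated carbon, and it carries the silyl group and one hydrogen. Its two ring neighbours are C5, which bears the methoxyphenyl group, and C1, which bears one hydrogen. Reading across the arrow, Si2-C6 breaks and Si2-C1 forms. C8-C5 drops to a single bond, C1-C3 drops to a single bond, C6-C5 rises to a double bond and C3-C8 rises to a double bond. The aryl-bearing C5 is an end of the diene in the reactant and an inner diene carbon in the product.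

As drawn, from left to right, this step is a [1,5]-sigmatropic shift of a silyl group around a cyclopentadiene ring.

From the structures one would expect the silicon to bridge C6 and C1 at the saddle point. The forecaster reasoned that silicon was large and polarizable. The forecaster reasoned that the long, weak bond to silicon would stretch cheaply. It expected a barrier below that of a hydrogen shift in the same ring. For the two ends of the step, the forecaster thought that the silyl group would gain by moving away from the aryl ring. It thought that aryl conjugation at the end of a diene would be slightly better than at an inner carbon. It expected these two effects to nearly cancel, with the product marginally uphill.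

Before any number, we have to settle what is being counted. Unless something else is named, an energy here is an electronic energy at ωB97M-V/def2-TZVP on geometries from B3LYP-D3(BJ)/def2-SVP in the gas phase, and a barrier is counted from the reactant at its lowest located minimum. The calculation finds a 12.9 kcal/mol barrier in electronic energy above the reactant at its lowest located minimum at ωB97M-V/def2-TZVP//B3LYP-D3(BJ)/def2-SVP in the gas phase. The blind forecast of 15.0 kcal/mol for the barrier in electronic energy above the reactant at its lowest located minimum at ωB97M-V/def2-TZVP//B3LYP-D3(BJ)/def2-SVP in the gas phase came out 2.1 kcal/mol too high.

Now to your second question, the starting point. The same saddle point shows a 12.9 kcal/mol barrier in electronic energy above the minimum at the reactant end of the path at ωB97M-V/def2-TZVP//B3LYP-D3(BJ)/def2-SVP in the gas phase.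

Next, keep the geometries and change the method. On the geometries optimised at B3LYP-D3(BJ)/def2-SVP, the saddle point's and those of the minima on both sides, the barrier in electronic energy above the reactant at its lowest located minimum in the gas phase comes to 15.0 kcal/mol at B3LYP-D3(BJ)/def2-SVP, 14.4 kcal/mol at B3LYP/6-31G(d), 14.6 kcal/mol at B3LYP-D3(BJ)/def2-TZVP, 11.6 kcal/mol at PBE0-D3(BJ)/def2-TZVP and 12.9 kcal/mol at ωB97M-V/def2-TZVP. Each of these can then be set against the level that produced the geometries. Going from B3LYP-D3(BJ)/def2-SVP to B3LYP/6-31G(d)//B3LYP-D3(BJ)/def2-SVP, in electronic energy in the gas phase, moves the barrier, counted from the reactant at its lowest located minimum, by 0.6 kcal/mol, which counts as about the same. Going from B3LYP-D3(BJ)/def2-SVP to B3LYP-D3(BJ)/def2-TZVP//B3LYP-D3(BJ)/def2-SVP, in electronic energy in the gas phase, moves the barrier, counted from the reactant at its lowest located minimum, by 0.4 kcal/mol, which counts as about the same. Going from B3LYP-D3(BJ)/def2-SVP to PBE0-D3(BJ)/def2-TZVP//B3LYP-D3(BJ)/def2-SVP, in electronic energy in the gas phase, lowers the barrier, counted from the reactant at its lowest located minimum, by 3.4 kcal/mol.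

The medium comes last, with two continuum models for each of two solvents. Going from the gas phase to a conductor-like polarizable continuum model of acetonitrile at B3LYP-D3(BJ)/def2-SVP, in electronic energy, moves the barrier, counted from the reactant at its lowest located minimum, by 0.2 kcal/mol, which counts as about the same, and going from the gas phase to the SMD (solvation model based on density) continuum model of acetonitrile at B3LYP-D3(BJ)/def2-SVP, in electronic energy, moves the barrier, counted from the reactant at its lowest located minimum, by 0.2 kcal/mol, which counts as about the same. For the second solvent, going from the gas phase to a conductor-like polarizable continuum model of toluene at B3LYP-D3(BJ)/def2-SVP, in electronic energy, moves the barrier, counted from the reactant at its lowest located minimum, by 0.1 kcal/mol, which counts as about the same, and going from the gas phase to the SMD (solvation model based on density) continuum model of toluene at B3LYP-D3(BJ)/def2-SVP, in electronic energy, moves the barrier, counted from the reactant at its lowest located minimum, by 0.1 kcal/mol, which counts as about the same.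

So where does the step lead? The step shows a reaction energy of 0.7 kcal/mol in electronic energy between the minima at the two ends of the path at ωB97M-V/def2-TZVP//B3LYP-D3(BJ)/def2-SVP in the gas phase. The path has a reaction energy of 1.6 kcal/mol in electronic energy between the minima at the two ends of the path at B3LYP-D3(BJ)/def2-SVP in the gas phase. The two sides have a reaction energy of 0.8 kcal/mol in electronic energy between the separate, relaxed molecules of the two sides at ωB97M-V/def2-TZVP//B3LYP-D3(BJ)/def2-SVP in the gas phase. The blind forecast of 0.5 kcal/mol for the reaction energy in electronic energy between the separate, relaxed molecules of the two sides at ωB97M-V/def2-TZVP//B3LYP-D3(BJ)/def2-SVP in the gas phase came out 0.3 kcal/mol too low, which counts as a hit.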